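Notes to self, on this one reaction as drawn, `C[C:4]1=[C:3](c2cccnc2)[CH2:5][S:2](=O)(=O)[CH2:7]1>>C[C:4]([C:3](c1cccnc1)=[CH2:5])=[CH2:7].O=[S:2]=O`: a pyridine ring sits on C3, a methyl group sits on C4, and the sulfur S2 with its two oxygens sits between the methylene carbons C5 and C7.

As drawn, from left to right, this step is a cheletropic loss of sulfur dioxide from a 3-sulfolene to a diene.

Start with the reactant. Its ring has five atoms, one sulfur and four carbons. Going round it from the sulfur, the order is S2, C5, C3, C4, C7, and back to S2. S2 is a sulfone sulfur: two oxygens, each drawn with a double bond, and two ring carbons as its other neighbours. C5 and C7 each carry two hydrogens. C3-C4 is the ring's one carbon-carbon double bond, and neither of its ends carries a hydrogen. C3 bears the pyridine ring, attached through a carbon that has one ring carbon between it and the ring nitrogen. C4 bears the methyl group. The two halves of the ring differ: C5 stands next to the carbon with the pyridine ring, C7 next to the carbon with the methyl group.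

One molecule goes in and two come out. Two bonds break: C5-S2 and C7-S2. C5-C3 rises to a double bond, C4-C7 rises to a double bond, and C3-C4 drops to a single bond. The carbon skeleton is now an open chain, the diene `[CH2:7]=[C:4](C)[C:3](=[CH2:5])c1cccnc1`: the five-membered ring is gone, C5 and C7 are terminal methylene ends, and its two new double bonds flank C3-C4. S2 departs with its two oxygens and bonds to carbon at neither end, as sulfur dioxide, `O=S=O`.

B3LYP-D3(BJ)/def2-SVP for energies, geometries and harmonic frequencies alike, an ideal gas at 298.15 K and 1 atm; in this class one molecule passes through the saddle point, and barriers count from the reactant at its lowest located minimum. A Gibbs free energy of activation adds to the electronic barrier the changes in zero-point energy, thermal enthalpy and, times minus the temperature, entropy. In electronic energy 20.6 kcal/mol, in free energy 17.3 kcal/mol: this reaction's correction comes to -3.3 kcal/mol. By itself the entropy term is -1.6 kcal/mol: on one molecule's way to the saddle point, translation and nearly all rotation stay as they were. 488 reactions counted for the class: a median correction of -2.6 kcal/mol, four in five between -3.3 kcal/mol and -1.8 kcal/mol; here it lies at the lower end of that range. Taking 2.6 kcal/mol off the electronic barrier of each of these reactions gave the one in free energy to within 0.8 kcal/mol in at least four cases in five: the margin to keep. 20.6 kcal/mol less 2.6 kcal/mol leaves 18.0 kcal/mol; computed: 17.3 kcal/mol; the gap, 0.7 kcal/mol, lies inside the margin. With the geometries unchanged, a better level, ωB97M-V/def2-TZVP, gives this step an electronic barrier of 35.0 kcal/mol.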